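We write the step on the board: `[Cl:4][C:2][Cl:1].CC(C)(C(F)(F)F)[C:6]#[CH:5]>>CC(C)(C(F)(F)F)[C:6]1=[CH:5][C@@:2]1([Cl:4])[Cl:1]`. Let us look at what sits on the reacting atoms. C2 bears Cl1 and Cl4 and nothing else. C5 carries one hydrogen. C6 carries a quaternary carbon with two methyl groups and a trifluoromethyl group. Two bonds form, C2-C5 and C2-C6. C5-C6 is drawn triple on the left and double on the right. The product holds a three-membered ring.

The step drawn here, read from left to right, is an addition of a singlet carbene to an alkyne (a cyclopropene forms).

From these structures one would expect the carbene to act as an electrophile. The forecaster thought that the trifluoromethyl group should thin the electron density of the triple bond through the quaternary carbon. It reasoned that this should make the alkyne a poorer partner. The ring that forms was thought to make itself felt already at the saddle point. The chlorine lone pairs were expected to stabilise the free carbene and to raise the barrier. The forecaster concluded that the step should have a real barrier.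

For the overall energy, the forecaster reasoned that two new carbon-carbon bonds in place of one pi bond should release a great deal of energy. It thought that the new ring should give some of that back, and that the stabilised carbene should do the same. The forecaster concluded that the step should still run strongly downhill.

Now we need a convention: energies are given in electronic energy at ωB97M-V/def2-TZVP//B3LYP-D3(BJ)/def2-SVP in the gas phase, unless something else is named, and a barrier is counted from the separated molecules. The calculation finds a barrier of 3.1 kcal/mol in electronic energy above the separated molecules at ωB97M-V/def2-TZVP//B3LYP-D3(BJ)/def2-SVP in the gas phase. The blind forecast of 10.0 kcal/mol for the barrier in electronic energy above the separated molecules at ωB97M-V/def2-TZVP//B3LYP-D3(BJ)/def2-SVP in the gas phase lies 6.9 kcal/mol over the calculated value.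

Let us walk through the kinds of energy. With zero-point energy included, we have a barrier of 3.6 kcal/mol in electronic energy with zero-point energy above the separated molecules at ωB97M-V/def2-TZVP//B3LYP-D3(BJ)/def2-SVP in the gas phase. Enthalpy brings us to a barrier of 3.4 kcal/mol in enthalpy above the separated molecules at ωB97M-V/def2-TZVP//B3LYP-D3(BJ)/def2-SVP in the gas phase.

The free energy of activation is the difference in free energy between the saddle point and its starting state, the quantity that enters the rate constant. The harmonic treatment gives us a barrier of 14.9 kcal/mol in free energy (harmonic, 1 atm) above the separated molecules at ωB97M-V/def2-TZVP//B3LYP-D3(BJ)/def2-SVP in the gas phase. Treating the low modes after Grimme, we arrive at a barrier of 15.9 kcal/mol in free energy (low modes after Grimme, 1 atm) above the separated molecules at ωB97M-V/def2-TZVP//B3LYP-D3(BJ)/def2-SVP in the gas phase. The standard state is the next thing to vary. The harmonic treatment then has a barrier of 13.0 kcal/mol in free energy (harmonic, 1 M) above the separated molecules at ωB97M-V/def2-TZVP//B3LYP-D3(BJ)/def2-SVP in the gas phase. The treatment after Grimme then has a barrier of 14.0 kcal/mol in free energy (low modes after Grimme, 1 M) above the separated molecules at ωB97M-V/def2-TZVP//B3LYP-D3(BJ)/def2-SVP in the gas phase.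

And where do we start the count? The two partners form a complex at the reactant end of the path, and from that minimum we read a barrier of 6.9 kcal/mol in electronic energy above the complex of the two partners at ωB97M-V/def2-TZVP//B3LYP-D3(BJ)/def2-SVP in the gas phase. The same zero, in the treatment after Grimme, yields a barrier of 8.4 kcal/mol in free energy (low modes after Grimme, 1 atm) above the complex of the two partners at ωB97M-V/def2-TZVP//B3LYP-D3(BJ)/def2-SVP in the gas phase.

Where does the step lead?

We read a reaction energy in electronic energy between the minima at the two ends of the path at ωB97M-V/def2-TZVP//B3LYP-D3(BJ)/def2-SVP in the gas phase that comes to -64.5 kcal/mol.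

We also read a reaction energy in electronic energy between the minima at the two ends of the path at B3LYP-D3(BJ)/def2-SVP in the gas phase that comes to -68.9 kcal/mol.

The calculation gives a reaction energy in electronic energy between the separate, relaxed molecules of the two sides at ωB97M-V/def2-TZVP//B3LYP-D3(BJ)/def2-SVP in the gas phase that comes to -68.4 kcal/mol.

The blind forecast of -45.0 kcal/mol for the reaction energy in electronic energy between the separate, relaxed molecules of the two sides at ωB97M-V/def2-TZVP//B3LYP-D3(BJ)/def2-SVP in the gas phase lies 23.4 kcal/mol over the calculated value.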